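I write the reaction down before anything else: `[CH:2]#[N+:3][S-:5].COC(=O)[C:8]#[C:6]C(F)(F)F>>COC(=O)[c:8]1[s:5][n:3][cH:2][c:6]1C(F)(F)F`. Now the groups on the reacting atoms. C2 carries one hydrogen and a triple bond to N3. N3 carries the positive formal charge and is bonded to S5, which carries the negative one. In the alkyne, C8 bears the methyl ester group and C6 bears the trifluoromethyl group.

As drawn, from left to right, this step is a 1,3-dipolar cycloaddition of a nitrile sulfide to an alkyne. Two bonds must form: C2-C6 and S5-C8. The product as drawn contains a five-membered ring with sulfur bonded to nitrogen. In that ring, the carbon with the ester group is bonded to sulfur.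

That settles the bonds, and I move on to the energy. How high is the barrier of this step? Which kind of energy do I quote? From which zero do I count? I fix my convention now: barriers are counted from the separated molecules; unless something else is named they are given in electronic energy, in the gas phase, at ωB97M-V/def2-TZVP//B3LYP-D3(BJ)/def2-SVP. My base number is a 4.8 kcal/mol barrier in electronic energy above the separated molecules at ωB97M-V/def2-TZVP//B3LYP-D3(BJ)/def2-SVP in the gas phase.

I go through the kinds of energy one at a time. Zero-point energy comes next, and I write down a 5.5 kcal/mol barrier in electronic energy with zero-point energy above the separated molecules at ωB97M-V/def2-TZVP//B3LYP-D3(BJ)/def2-SVP in the gas phase. Enthalpy is my next entry, with a 4.9 kcal/mol barrier in enthalpy above the separated molecules at ωB97M-V/def2-TZVP//B3LYP-D3(BJ)/def2-SVP in the gas phase. The free energy of activation is the difference in Gibbs free energy between the saddle point and its starting point, the quantity that enters the rate of the step. For this step the calculation has a 17.5 kcal/mol barrier in free energy (harmonic, 1 atm) above the separated molecules at ωB97M-V/def2-TZVP//B3LYP-D3(BJ)/def2-SVP in the gas phase. I turn to the low modes and note a 17.6 kcal/mol barrier in free energy (low modes after Grimme, 1 atm) above the separated molecules at ωB97M-V/def2-TZVP//B3LYP-D3(BJ)/def2-SVP in the gas phase. Now I change the standard state and note a 15.6 kcal/mol barrier in free energy (harmonic, 1 M) above the separated molecules at ωB97M-V/def2-TZVP//B3LYP-D3(BJ)/def2-SVP in the gas phase. With both treatments in place, I write a 15.7 kcal/mol barrier in free energy (low modes after Grimme, 1 M) above the separated molecules at ωB97M-V/def2-TZVP//B3LYP-D3(BJ)/def2-SVP in the gas phase.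

Now the zero. With the other zero in place, I have a 9.6 kcal/mol barrier in electronic energy above the complex of the two partners at ωB97M-V/def2-TZVP//B3LYP-D3(BJ)/def2-SVP in the gas phase. The same zero serves for the free energy, where I note a 12.1 kcal/mol barrier in free energy (harmonic, 1 atm) above the complex of the two partners at ωB97M-V/def2-TZVP//B3LYP-D3(BJ)/def2-SVP in the gas phase. How far apart do the two zeros lie? Counted from the complex of the two partners the barrier in electronic energy at B3LYP-D3(BJ)/def2-SVP in the gas phase is 6.9 kcal/mol higher than counted from the separated molecules. Keep basis-set superposition in mind: with a double-zeta basis, partners that sit close use each other's basis functions, so the complex and the saddle point both come out a few kcal/mol too low relative to the separated molecules.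

Where does the step lead?

The step has a reaction energy of -93.1 kcal/mol in electronic energy between the minima at the two ends of the path at ωB97M-V/def2-TZVP//B3LYP-D3(BJ)/def2-SVP in the gas phase.

The step shows a reaction energy of -85.5 kcal/mol in electronic energy between the minima at the two ends of the path at B3LYP-D3(BJ)/def2-SVP in the gas phase.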